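`O=[C:9]=[C:1](F)F.C[C:7]#[C:3]C(F)F`

Question: what does exchanging the trifluoromethyl group for a difluoromethyl group do to the step in which the two reactants close a ring, at its barrier, at its transition state and at its end?

Both reactions share the reactant `O=[C:9]=[C:1](F)F`, the methyl group on C7, and the two bonds that form, C1-C3 and C9-C7. Each product holds a four-membered ring. For the difluoromethyl member the reaction as drawn is `O=[C:9]=[C:1](F)F.C[C:7]#[C:3]C(F)F>>C[C:7]1=[C:3](C(F)F)[C:1](F)(F)[C:9]1=O`. The trifluoromethyl member has `C[C:7]#[C:3]C(F)(F)F` in place of `C[C:7]#[C:3]C(F)F`. The one change is a single atom of the group on C3: a hydrogen in the difluoromethyl group, a fluorine in the trifluoromethyl group. That atom sits next to the reacting atoms: its group is bonded to C3, which gains a bond to C1, and the group stays outside the new ring.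

How high is each barrier? Which new bond has come further at each transition state? What charge sits at C3? Where does each step end?

For the energies, unless something else is named, barriers are counted from the complex of the two partners and given in electronic energy, in the gas phase, at ωB97M-V/def2-TZVP//B3LYP-D3(BJ)/def2-SVP. In the calculation, going from the trifluoromethyl member to the difluoromethyl member lowers the barrier in electronic energy above the complex of the two partners at ωB97M-V/def2-TZVP//B3LYP-D3(BJ)/def2-SVP in the gas phase by 1.4 kcal/mol, from 14.9 kcal/mol to 13.5 kcal/mol.

For the transition states, charges are IAO charges and bond orders are Wiberg bond orders in the IAO basis, at B3LYP-D3(BJ)/def2-SVP. The group stands on C3. The bond to ask about now is C1-C3, set beside C9-C7. C9-C7 is further along than C1-C3 at the transition state of the trifluoromethyl member, and at the transition state of the difluoromethyl member, C1-C3 is less advanced than C9-C7. On the position along the path, the transition state is early in both members. Beyond these two bonds, the two members are about the same in the mean share of their change in bond order that the two forming bonds have made, the charge on C9, the charge on C7 and the synchronicity, all at the transition state.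

What, then, differs at the atoms of C1-C3? The charge on C3 at the transition state of the trifluoromethyl member, -0.05 e, is more negative than that at the transition state of the difluoromethyl member, -0.01 e. C1, at the other end of that bond, carries a charge of 0.40 e on C1 at the transition state of the trifluoromethyl member, beside a charge of 0.38 e on C1 at the transition state of the difluoromethyl member.

Now the end of the path. For the two products, the reaction energy in electronic energy between the minima at the two ends of the path at ωB97M-V/def2-TZVP//B3LYP-D3(BJ)/def2-SVP in the gas phase for the trifluoromethyl member, -69.9 kcal/mol, and that for the difluoromethyl member, -69.7 kcal/mol, are about the same.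

The barrier can be read once more by the method used for the geometries. The trifluoromethyl member has a 12.3 kcal/mol barrier in electronic energy above the complex of the two partners at B3LYP-D3(BJ)/def2-SVP in the gas phase for the trifluoromethyl member. The difluoromethyl member has a 10.9 kcal/mol barrier in electronic energy above the complex of the two partners at B3LYP-D3(BJ)/def2-SVP in the gas phase for the difluoromethyl member.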